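Look at the groups around the reacting atoms in `C[CH2:5][OH:6].CC(C)C[C:7](C(F)(F)F)=[O:3]>>C[CH:5]=[O:6].CC(C)C[C@@H:7](C(F)(F)F)[OH:3]`. C5 carries a methyl group, the hydrogen H5, a second hydrogen and the oxygen O6, and O6 holds H6. C7 carries the trifluoromethyl group, an isobutyl group that reaches it through a methylene, and the oxygen O3, which is doubly bonded to C7 and holds no hydrogen.

As drawn, from left to right, this step is an uncatalysed transfer of two hydrogens from an alcohol to a carbonyl group.

Two bonds form, H5-C7 and H6-O3, and two break, H5-C5 and O6-H6. As drawn, C5-O6 rises to a double bond and C7-O3 drops to a single bond.

From these groups the forecaster reasoned that the trifluoromethyl group would make C7 very eager to accept H5 as a hydride. It reasoned that the same group would make O3 a poor acceptor for H6. The forecaster thought that H6 would wait until negative charge had built on O3 through the incoming H5. The forecaster concluded that H5-C5 would break before O6-H6. The forecaster argued that the pull on C7 would lower the barrier below that of an ordinary dialkyl ketone, and it assumed that the cyclic transfer would still carry a cost with no metal or Lewis acid to organise it. The forecaster judged that the step would be close to thermoneutral or modestly downhill, and it inferred that the transition state should sit near the middle of the path. The forecaster pictured one uninterrupted stage for the motion of both hydrogens.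

Energies are given in electronic energy at B3LYP-D3(BJ)/def2-SVP in the gas phase and a barrier is counted from the complex of the two partners, unless something else is named. By bond order is meant the Wiberg bond order in the IAO basis.

Where do H5 and H6 stand between their old and new partners? 24% into the stretch of the path in which the bonds change, the electronic energy at B3LYP-D3(BJ)/def2-SVP in the gas phase stands at 11.4 kcal/mol above the complex of the two partners; H5-C7 is 1.78 Å long (bond order 0.09), H6-O3 is 1.60 Å long (0.12), H5-C5 is 1.12 Å long (0.85), O6-H6 is 0.98 Å long (0.75).

Where does the transition state lie? The transition state comes at 57% of the stretch of the path in which the bonds change. The blind forecast that the transition state would be central holds: the four forming and breaking bonds have made 49% of their change in bond order at the transition state, on average: by that measure (under 40% early, over 60% late) it is central; where it lies on the way, in per cent of the stretch, is another measure.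

How far along are H5-C7 and H6-O3 at the transition state? H5-C7 and H6-O3 are about equally far along at the transition state.

Do H5-C5 and O6-H6 change in turn or in step? H5-C5 is half changed at 57% of the stretch of the path in which the bonds change, and O6-H6 is half changed at 59% of that stretch. The sequence: the blind forecast that H5-C5 would change before O6-H6 along the path does not hold: along the path H5-C5 and O6-H6 change together.

How high is the barrier? The calculation gives a barrier of 29.8 kcal/mol above the complex of the two partners, in electronic energy at ωB97M-V/def2-TZVP//B3LYP-D3(BJ)/def2-SVP in the gas phase. Beside it stands a barrier of 24.1 kcal/mol above the complex of the two partners, in electronic energy at B3LYP-D3(BJ)/def2-SVP in the gas phase. The blind forecast of 32.0 kcal/mol for the barrier in electronic energy above the complex of the two partners at B3LYP-D3(BJ)/def2-SVP in the gas phase lies 7.9 kcal/mol over the calculated value.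

How many stages does the path run through? The blind forecast that the path would run in one stage holds: the path has a single stage.

Now look again at H5 beside C7 and H6 beside O3. 99% into the stretch of the path in which the bonds change, the electronic energy at B3LYP-D3(BJ)/def2-SVP in the gas phase stands at 6.1 kcal/mol above the complex of the two partners; H5-C7 is 1.10 Å long (bond order 0.85), H6-O3 is 0.98 Å long (0.76), H5-C5 is 1.78 Å long (0.07), O6-H6 is 1.65 Å long (0.11). The path goes on beyond the point at 99% of that stretch: the energy there is still 14.3 kcal/mol above the minimum at the product end of the path. The step has a -8.2 kcal/mol reaction energy between the minima at the two ends of the path, in electronic energy at B3LYP-D3(BJ)/def2-SVP in the gas phase.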